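A: We stand at the reactant end, with the whole step in view: `CCOC(=O)/[C:9](=[CH:10]/[N-:8][N+:7]#[C:5]C)[CH3:6]>>CCOC(=O)[C:9](/[CH:10]=[N:8]\[N:7]=[CH:5]\C)=[CH2:6]`.
B: Walk me through the left side, atom by atom.
A: C9 carries the ester group and the methyl carbon C6, and C9 is doubly bonded to C10. C10 holds one hydrogen and N8. N8 bears the formal negative charge and is joined to N7. N7 bears the formal positive charge and is triply bonded to C5, and C5 carries a methyl group of its own.
B: And what changes on the right side?
A: H6 is bonded to C6 on the left and to C5 on the right, so H6-C6 breaks and H6-C5 forms. On the right, C6 is a methylene end doubly bonded to C9, C10-N8 is drawn double, C9-C10 is drawn single and N7-C5 is drawn double. The ester group on C9 is drawn alike on both sides.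
B: So H6 goes from C6 to C5 along the chain?
A: Yes, the chain as drawn runs C6, C9, C10, N8, N7, C5.
B: What do we call this step?
A: As drawn, from left to right, this step is a [1,6] shift of hydrogen from a methyl group, cis to the dipole on the far carbon of the vinyl group, to the nitrile carbon of an N-vinyl nitrile imine, giving an azine. This shift is one of two rival steps of this nitrile imine, and this calculation does not show it to beat the other, ring closure to a 4H-pyrazole.
B: In what terms do the numbers come?
A: The level is B3LYP-D3(BJ)/def2-SVP in the gas phase, the energies are given in electronic energy and a barrier is counted from the minimum at the reactant end of the path, unless something else is named. Bond orders are Wiberg bond orders in the IAO basis and charges are IAO charges.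
B: Then take the path from the reactant end.
A: Watch H6 between C5 and C6, where the point at 1% of the stretch of the path in which the bonds change has an electronic energy at B3LYP-D3(BJ)/def2-SVP in the gas phase of 10.5 kcal/mol above the minimum at the reactant end of the path, with 2.01 Å for H6-C5 (bond order 0.04), 1.11 Å for H6-C6 (0.90).
B: Where does the transition state lie?
A: The transition state lies at 51% of the stretch of the path in which the bonds change.
B: How high is it?
A: The calculation gives a barrier of 23.1 kcal/mol at B3LYP-D3(BJ)/def2-SVP in the gas phase, in electronic energy, above the minimum at the reactant end of the path. Beside it stands a barrier of 25.1 kcal/mol at ωB97M-V/def2-TZVP//B3LYP-D3(BJ)/def2-SVP in the gas phase, in electronic energy, above the minimum at the reactant end of the path.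
B: By bond order, how far have H6-C5 and H6-C6 changed at the transition state?
A: The two forming and breaking bonds have made 49% of their change in bond order at the transition state, on average: by that measure (under 40% early, over 60% late) it is central; where it lies on the way, in per cent of the stretch, is another measure.
B: Show me the atoms there.
A: Look at H6 again, with C5 on one side and C6 on the other, where the point at 51% of the stretch of the path in which the bonds change has an electronic energy at B3LYP-D3(BJ)/def2-SVP in the gas phase of 23.1 kcal/mol above the minimum at the reactant end of the path, with 1.36 Å for H6-C5 (bond order 0.44), 1.35 Å for H6-C6 (0.48). At 51% of that stretch the path is not yet at its end: the energy there lies 38.8 kcal/mol above the minimum at the product end of the path. The step has a -15.7 kcal/mol reaction energy at B3LYP-D3(BJ)/def2-SVP in the gas phase, in electronic energy, between the minima at the two ends of the path.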